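A: The step as drawn is `[nH]1c2cnc[n:8]c2c([C@@H]2O[C@@H]([C@H]([C@H]2O)O)CO)n1.[CH3:1][Cl:3]>>[nH]1c2c([n+:8]([CH3:1])cnc2)c(n1)[C@@H]1O[C@@H]([C@@H](O)[C@H]1O)CO.[Cl-:3]`. N8 is a ring nitrogen that carries no hydrogen. Its two neighbours are a ring carbon bearing one hydrogen and a ring-fusion carbon. That fusion carbon is bonded to the carbon carrying the five-membered oxygen ring, with its two hydroxyl groups and its hydroxymethyl group.

B: And the other partner?

A: C1 carries three hydrogens and Cl3. On the right of the arrow, N8-C1 is a new bond, C1-Cl3 is lost, N8 bears a positive formal charge and Cl3 stands alone as chloride.

A: In kind, the step is a displacement of halide from an alkyl halide by a pyridine-type ring nitrogen.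

B: Then two questions are open. How high is the saddle point, and does that height change with the way it is quoted?

A: For the height, gas-phase electronic energy is meant, measured from the separate molecules, unless said otherwise. The neural network potential OrbMol v2 yielded both geometries and energies. This step has a barrier of 26.8 kcal/mol above the separated molecules, in electronic energy. The path began from a single starting conformer.

B: Now take the next kind of energy on your list. What moves?

A: As for the kind of energy, on the scale of free energy (298 K and 1 atm, Grimme's treatment of low modes), the barrier from the isolated molecules lies 14.5 kcal/mol higher than in electronic energy.

B: What does that treatment of low modes do?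

A: After Grimme, each vibration's entropy lies between that of a harmonic oscillator and that of a free rotor, the softer vibrations lying closer to the rotor, while zero-point energy and enthalpy stay harmonic.

B: And the resulting figure?

A: The step then shows a barrier of 41.3 kcal/mol above the isolated molecules, in free energy.

B: There are two partners here. Does the height also hang on where the count begins?

A: As for the count, counting from the partners' complex instead of the isolated molecules adds 6.4 kcal/mol to the electronic barrier.

B: What is the figure on that second count?

A: The calculation places the saddle point at a barrier of 33.2 kcal/mol above the complex of the two partners, in electronic energy.

B: And in the other kind of energy, on that same count?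

A: There this step has a barrier of 35.5 kcal/mol above the complex of the two partners, in free energy. The potential stands in for ωB97M-V with def2-TZVPD.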